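`c1ccc(-[c:3]2[cH:8][cH:1]o[cH:2]2)cc1.FC(F)[CH:6]=[O:4]`

Two new bonds have to be made, C2-C6 and C1-O4, in the reaction `c1ccc(-[c:3]2[cH:8][cH:1]o[cH:2]2)cc1.FC(F)[CH:6]=[O:4]>>FC(F)[C@@H:6]1[C@@H:2]2O[C@@H:1]([CH:8]=[C:3]2c2ccccc2)[O:4]1`. The step drawn here, read from left to right, is a hetero-Diels-Alder reaction of a diene with a heterodienophile. On the left, the five-membered ring holds its oxygen between C1 and C2, and a phenyl group stands on C3, the neighbour of C2. The second molecule is an aldehyde: C6 carries one hydrogen and the difluoromethyl group and is doubly bonded to O4. C6 ends up on C2 and O4 on C1, so the ring oxygen stays bonded to both C1 and C2 while a new ring closes through C6 and O4. C6-O4 drops to a single bond. C2-C3 and C8-C1 each drop to a single bond as well, and C3-C8 rises to a double bond, with the phenyl group at one end of it. At the saddle point, which is exo, the reacting atoms C1, C2, C3, C8, O4 and C6 form a ring of six atoms.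

The saddle point and the minima on both sides were optimised at B3LYP-D3(BJ)/def2-SVP, and every other level named in this paragraph and the next two is a single point on those geometries. How high is the barrier to this step, and how far does its number differ from level to level? Here the level is B3LYP-D3(BJ)/def2-SVP in the gas phase, energies are told in electronic energy and a barrier is measured from the separated molecules, save where something else is named. The optimised structures themselves give the step a barrier that comes to 11.9 kcal/mol above the separated molecules, in electronic energy at B3LYP-D3(BJ)/def2-SVP in the gas phase. A single point with another functional brings a barrier that comes to 8.3 kcal/mol above the separated molecules, in electronic energy at PBE0-D3(BJ)/def2-SVP//B3LYP-D3(BJ)/def2-SVP in the gas phase. Changing the basis set alone brings a barrier that comes to 11.2 kcal/mol above the separated molecules, in electronic energy at PBE0-D3(BJ)/def2-TZVP//B3LYP-D3(BJ)/def2-SVP in the gas phase. A third functional yields a barrier that comes to 13.8 kcal/mol above the separated molecules, in electronic energy at ωB97X-D/def2-SVP//B3LYP-D3(BJ)/def2-SVP in the gas phase. With its basis set changed and nothing else, the result is a barrier that comes to 17.3 kcal/mol above the separated molecules, in electronic energy at ωB97X-D/def2-TZVP//B3LYP-D3(BJ)/def2-SVP in the gas phase. One functional remains, and it enters with a barrier that comes to 14.9 kcal/mol above the separated molecules, in electronic energy at ωB97M-V/def2-TZVP//B3LYP-D3(BJ)/def2-SVP in the gas phase.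

What, then, of the far end of the step, where the bicyclic product stands against the two starting molecules? The optimised structures give a reaction energy of -4.5 kcal/mol between the separate, relaxed molecules of the two sides, in electronic energy at B3LYP-D3(BJ)/def2-SVP in the gas phase. In the same order of levels there come a reaction energy of -12.4 kcal/mol between the separate, relaxed molecules of the two sides, in electronic energy at PBE0-D3(BJ)/def2-SVP//B3LYP-D3(BJ)/def2-SVP in the gas phase and then a reaction energy of -9.1 kcal/mol between the separate, relaxed molecules of the two sides, in electronic energy at PBE0-D3(BJ)/def2-TZVP//B3LYP-D3(BJ)/def2-SVP in the gas phase. The next pair consists of a reaction energy of -8.3 kcal/mol between the separate, relaxed molecules of the two sides, in electronic energy at ωB97X-D/def2-SVP//B3LYP-D3(BJ)/def2-SVP in the gas phase and a reaction energy of -4.0 kcal/mol between the separate, relaxed molecules of the two sides, in electronic energy at ωB97X-D/def2-TZVP//B3LYP-D3(BJ)/def2-SVP in the gas phase. The series closes with a reaction energy of -7.6 kcal/mol between the separate, relaxed molecules of the two sides, in electronic energy at ωB97M-V/def2-TZVP//B3LYP-D3(BJ)/def2-SVP in the gas phase.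

Each barrier can now be set against the value from the level of the geometry, again in the same order. For the first single point, with B3LYP-D3(BJ)/def2-SVP as the reference, PBE0-D3(BJ)/def2-SVP//B3LYP-D3(BJ)/def2-SVP gives a barrier, counted from the separated molecules, that is 3.6 kcal/mol lower, in electronic energy in the gas phase. For the second, with B3LYP-D3(BJ)/def2-SVP as the reference, PBE0-D3(BJ)/def2-TZVP//B3LYP-D3(BJ)/def2-SVP moves the barrier, counted from the separated molecules, by no more than 0.7 kcal/mol, in electronic energy in the gas phase: the two values count as about the same. For the third, with B3LYP-D3(BJ)/def2-SVP as the reference, ωB97X-D/def2-SVP//B3LYP-D3(BJ)/def2-SVP gives a barrier, counted from the separated molecules, that is 1.9 kcal/mol higher, in electronic energy in the gas phase. For the fourth, with B3LYP-D3(BJ)/def2-SVP as the reference, ωB97X-D/def2-TZVP//B3LYP-D3(BJ)/def2-SVP gives a barrier, counted from the separated molecules, that is 5.4 kcal/mol higher, in electronic energy in the gas phase. For the fifth, with B3LYP-D3(BJ)/def2-SVP as the reference, ωB97M-V/def2-TZVP//B3LYP-D3(BJ)/def2-SVP gives a barrier, counted from the separated molecules, that is 3.0 kcal/mol higher, in electronic energy in the gas phase.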